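The reaction as drawn is `CC(C)=[C:7]1[O:5][C:1](=O)[C@H:6]1C(=O)C(F)(F)F>>CC(C)=[C:7]=[CH:6]C(=O)C(F)(F)F.O=[C:1]=[O:5]`.

As drawn, from left to right, this step is a loss of carbon dioxide from a 4-alkylidene beta-lactone to an allene.

What sits on the four ring atoms of the reactant? C6 bears one hydrogen and a carbonyl group that carries a trifluoromethyl group, and it is the stereocentre of the ring. C1 is the carbonyl carbon of the ring, with an exocyclic oxygen on its double bond. O5 is the ring oxygen, joined to C1 and C7. C7 has an exocyclic double bond to a carbon with two methyl groups.

Which bonds break? C6-C1 breaks, and O5-C7 breaks.

Which bonds gain order? C6-C7 rises to a double bond, and C1-O5 rises to a double bond.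

What are the two products? C1 and O5, with the exocyclic oxygen of C1, make up carbon dioxide, `O=C=O`. The remaining atoms make up the allene `CC(C)=[C:7]=[CH:6]C(=O)C(F)(F)F`, in which C7 stands between two double bonds and C6 carries the carbonyl group.

Nothing was optimised in a solvent model: the gas-phase geometries are kept, and the energy in such a model is computed on them as they are; the barriers told here are electronic energies, all at B3LYP-D3(BJ)/def2-SVP; every barrier is taken from the reactant at its lowest located minimum.

This step's barrier is 37.5 kcal/mol in the gas phase and 36.8 kcal/mol in a conductor-like polarizable continuum model of acetonitrile; that makes a shift of -0.7 kcal/mol.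

Among the steps counted for the class, 60 in all, the median of the shifts is -2.1 kcal/mol, and -3.6 kcal/mol to -0.5 kcal/mol is the span of eight in ten; this step is one of the counted; it lies within that span.

As for a further step of this class, the barrier in the conductor-like model of acetonitrile is estimated as the one in the gas phase less 2.1 kcal/mol, plus or minus 1.6 kcal/mol, the farthest that the span runs from its median; that margin is on the change of medium alone; at 1.6 kcal/mol the margin is over half of the median's 2.1 kcal/mol: the rule says which way the barrier shifts rather than how far.

Worked through for this step, 37.5 kcal/mol less 2.1 kcal/mol equals 35.4 kcal/mol, beside 36.8 kcal/mol computed in the conductor-like model of acetonitrile; the gap, 1.4 kcal/mol, lies inside the margin; had nothing been taken off, only 0.7 kcal/mol would lie between the two: this step is served better without the rule.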